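The forecaster reasoned first that the nitrogen ylide on the left of the reaction below should be a strong nucleophile. The reaction as drawn is `C/[N+:9]([CH2-:2])=[CH:4]/C.CCOC(=O)C[C:3]#[CH:7]>>CCOC(=O)C[C:3]1=[CH:7][CH2:2][N:9](C)[C@H:4]1C`. The step drawn here, read from left to right, is a 1,3-dipolar cycloaddition of an azomethine ylide to an alkyne. Partner A is `[CH2-:2]/[N+:9](C)=[CH:4]\C`, which bears C2, C4 and N9, and partner B is `[CH:7]#[C:3]CC(=O)OCC`, which bears C3 and C7. In partner A, N9 carries a methyl group and stands between the methylene end C2 and C4, which bears a methyl group of its own. In partner B, C7 is the terminal carbon of the triple bond, and C3 bears a methylene group that leads to the ester group. Two bonds form, C2-C7 and C4-C3, and a five-membered ring closes through N9.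

The forecaster argued that methyl groups alone on N9 and C4 should leave the ylide nonstabilized and its frontier orbital high. The forecaster assumed that the alkyne would be essentially unactivated, since a saturated carbon between C3 and the ester group should block conjugation and leave only a mild inductive pull. It expected a barrier above that of an ester-conjugated alkyne and below that of a simple hydrocarbon alkyne. The forecaster reasoned that the two new bonds would be unequal. C2 should be the unsubstituted, more electron-rich end of the dipole, and C7 should be the unhindered terminal carbon, so that pair should approach most closely. The methyl group on C4 and the ester-bearing methylene on C3 should keep the other pair further apart, and weaker polarization should do the same. The forecaster concluded that a reactive ylide and a strongly exothermic process should give an early transition state with long forming bonds and an alkyne only slightly bent.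

For the energies below, energies are given in electronic energy at M06-2X/def2-TZVP//B3LYP-D3(BJ)/def2-SVP in the gas phase and a barrier is counted from the separated molecules, unless something else is named. The calculation finds a 6.7 kcal/mol barrier above the complex of the two partners, in electronic energy at M06-2X/def2-TZVP//B3LYP-D3(BJ)/def2-SVP in the gas phase. The same transition state carries a 0.0 kcal/mol barrier above the separated molecules, in electronic energy at M06-2X/def2-TZVP//B3LYP-D3(BJ)/def2-SVP in the gas phase. The blind forecast of 12.0 kcal/mol for the barrier in electronic energy above the separated molecules at M06-2X/def2-TZVP//B3LYP-D3(BJ)/def2-SVP in the gas phase lies 12.0 kcal/mol over the calculated value. The whole step has a reaction energy that comes to -82.5 kcal/mol between the separate, relaxed molecules of the two sides, in electronic energy at M06-2X/def2-TZVP//B3LYP-D3(BJ)/def2-SVP in the gas phase. Reshaping the partners has its price, and the electronic distortion energy of partner A at B3LYP-D3(BJ)/def2-SVP in the gas phase, 6.2 kcal/mol, is smaller than that of partner B, 7.7 kcal/mol. Against this stands an electronic interaction energy of -17.5 kcal/mol between the two distorted partners at the transition state at B3LYP-D3(BJ)/def2-SVP in the gas phase. The orbital levels of partner A are the HOMO of partner A at -4.1 eV at B3LYP-D3(BJ)/def2-SVP and the LUMO of partner A at 0.2 eV at B3LYP-D3(BJ)/def2-SVP. Those of partner B are the HOMO of partner B at -7.3 eV at B3LYP-D3(BJ)/def2-SVP and the LUMO of partner B at 0.0 eV at B3LYP-D3(BJ)/def2-SVP. Between the frontier orbitals of the two molecules, the gap from the HOMO of partner A to the LUMO of partner B at B3LYP-D3(BJ)/def2-SVP, 4.1 eV, is smaller than the gap from the HOMO of partner B to the LUMO of partner A at B3LYP-D3(BJ)/def2-SVP, 7.5 eV.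

The optimised structure has C2-C7 measuring 2.47 Å at the transition state. The forecast of 2.20 Å for C2-C7 is 0.27 Å shorter than the calculated value. At the other new bond, the same structure has C4-C3 measuring 2.53 Å. The forecast of 2.45 Å for C4-C3 is 0.08 Å shorter than the calculated value and counts as a hit. The path ends with C2-C7 measuring 1.50 Å at the product end of the path and C4-C3 measuring 1.52 Å.

To ask how far the bonds have come, by bond order is meant the Wiberg bond order in the IAO basis, by charge the IAO charge, at B3LYP-D3(BJ)/def2-SVP. The transition state carries a C2-C7 bond order of 0.23 at the transition state and a C4-C3 bond order of 0.20. Within the two partners, the transition state has a C4-N9 bond order of 1.33, a C2-N9 bond order of 1.33 and a C3-C7 bond order of 2.63. Partner B begins with C3 with a charge of -0.03 e at the reactant end of the path and C7 with a charge of -0.23 e. Its two carbons then show C3 with a charge of -0.08 e at the transition state and C7 with a charge of -0.26 e. Along the path the bonds change in one stage, and along the path C2-C7 and C4-C3 change together. At the transition state, C2-C7 and C4-C3 are about equally far along. In numbers, C2-C7 has made 21% of its change in bond order at the transition state, and C4-C3 has made 18% of its change in bond order. The two forming bonds have made 20% of their change in bond order on average. The blind forecast that the transition state would be early holds: the transition state is early.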